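`CC/[CH:8]=[N+:9](/C)[O-:2].FC(F)(F)[C:7]#[CH:3]>>CC[C@@H:8]1[N:9](C)[O:2][C:7](C(F)(F)F)=[CH:3]1`

`C/[N+:9]([O-:2])=[CH:8]/C#N.FC(F)(F)[C:7]#[CH:3]>>C[N:9]1[O:2][C:7](C(F)(F)F)=[CH:3][C@@H:8]1C#N`

Taken from left to right as drawn, the one reaction is a 1,3-dipolar cycloaddition of a nitrone to an alkyne and so is the other.

Both members share the alkyne, whose C3 bears a hydrogen and whose C7 bears a trifluoromethyl group, and both nitrones carry a methyl group on N9 and a hydrogen on C8. On the left-hand side of each reaction stand two separate molecules: the nitrone, with a double bond C8-N9 and with O2 attached to N9, and the alkyne, with a triple bond C3-C7. N9 carries a positive and O2 a negative formal charge. On the right-hand side stands one molecule without formal charges, a ring of five atoms running C8, N9, O2, C7, C3. In both members, the right-hand side has two bonds that the left-hand side lacks, C8-C3 and O2-C7. No bond is gone entirely: C8-N9 drops to a single bond, and C3-C7, triple on the left, is a double bond on the right. The one changed group stands on C8: an ethyl group in the ethyl member, a cyano group in the cyano member. On the left it sits on an atom of the double bond C8-N9; on the right, on the ring atom that holds the new bond C8-C3 and is bonded to N9.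

Two reaction energies within 1.0 kcal/mol of each other are too close to call; otherwise the more negative one is named as the lower; one definition serves both members: right-hand side less left-hand side, taken between the separate, relaxed molecules of the two sides; the level B3LYP-D3(BJ)/def2-SVP and electronic energy are common to the four reaction energies; the same structures, those optimised in the gas phase, are used in both media. The ethyl member's reaction energy in the gas phase amounts to -53.4 kcal/mol, the cyano member's to -48.7 kcal/mol: a difference of 4.7 kcal/mol, and the ethyl member lies lower. In a conductor-like polarizable continuum model of acetonitrile, -48.4 kcal/mol is computed as the reaction energy of the ethyl member, -42.6 kcal/mol as that of the cyano member: the ethyl member is lower in reaction energy by 5.8 kcal/mol. Subtracting the ethyl member's reaction energy from the cyano member's gives the energy of a formal exchange: the cyano member's reaction forwards, the ethyl member's backwards. The ethyl member's reaction energy shifts by +5.0 kcal/mol between the gas phase and the conductor-like model of acetonitrile; the cyano member's shifts by +6.1 kcal/mol; that takes the difference from +4.7 kcal/mol to +5.8 kcal/mol: a change of 1.1 kcal/mol. In this class, where 301 pairs of 307 reactions are counted, this change of medium shifts a reaction energy by 5.4 kcal/mol and the difference within a pair by 0.4 kcal/mol, median sizes; in eight pairs out of ten the difference changes by at most 1.0 kcal/mol; a lower member is named in the gas phase in 193 pairs; in the conductor-like model of acetonitrile that member stays lower in 174, gives way in none, and the call is too close in 19; this pair was itself counted. For a pair of the class that was not counted, the difference in the gas phase serves as the estimate in the conductor-like model of acetonitrile, to within 1.0 kcal/mol eight times out of ten; the ranking is kept in 174 of 193 ranked pairs; single reaction energies are shifted at least twice as much, 5.4 kcal/mol against 0.4 kcal/mol in the median; the accuracy of the continuum model is not what these counts test. This pair's own difference changes by 1.1 kcal/mol between the two settings, outside the rule's 1.0 kcal/mol; the ranking is the same both times: the ethyl member lies lower in the gas phase and in the conductor-like model of acetonitrile.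

How often such an estimate holds was counted on some computed cases of the class; for further cases it may hold less often.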